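Drawn out for later: the first reaction is `O[C:8]1=[C:1]([NH2:6])C[CH2:10]1>>[H]/[N:6]=[C:1]1\C[CH:10]=[C:8]1O.[H][H]`, and the second reaction is `[H]/N=[CH:4]\[CH2:12][CH2:7][CH:13]=O>>[CH2:7]=[CH2:12].[H]/N=[CH:4]\[CH:13]=O`.

Start with the first reaction and read the left-hand side. What goes in is a four-membered carbon ring with one double bond in it. That double bond joins C8, which bears a hydroxyl group, to C1, which bears an amino group; the amino nitrogen is N6, and H6 is one of its hydrogens. The other two ring atoms are methylene carbons: C10, bonded to C8 and carrying H10, and an unlabelled one, bonded to C1. The hydrogens of the drawing sit on the oxygen, the nitrogen and the two methylene carbons. The ones that leave come from two different places, a nitrogen and a ring carbon.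

Two bonds to hydrogen go: C10-H10 breaks and N6-H6 breaks. H6-H10 forms, and that new bond leaves as dihydrogen. Around the ring the double bond shifts: C10-C8 rises to a double bond, C8-C1 drops to a single bond, and C1-N6 rises to a double bond. Read as groups, the enamine end of the old double bond turns into an imine at C1, and the enol end stays an enol, with the hydroxyl group on C8 and the double bond now running to C10. The four-membered ring stays whole, and the carbon-carbon bonds in it all remain. N6 and C10 lie three bonds apart in the drawing, with C1 and C8 between them. At the transition state the reacting atoms form a ring of six: N6, C1, C8, C10, H10, H6, and round to N6.

All barriers here stand at ωB97M-V/def2-TZVP on geometries from B3LYP-D3(BJ)/def2-SVP in the gas phase; each barrier is counted from the minimum at the reactant end of the path. Zero-point and thermal terms come from a frequency calculation at B3LYP-D3(BJ)/def2-SVP, at 298.15 K. The barrier of the first reaction, kind by kind, in kcal/mol: 85.7 (electronic energy), 80.2 (with zero-point energy), 79.6 (enthalpy), 80.9 (free energy, harmonic, 1 atm), 80.9 (free energy, low modes after Grimme, 1 M).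

Now the second reaction, which starts from an open chain of four carbons. C4 is the imine carbon at one end, C13 is the aldehyde carbon at the other, and C12 and C7 are the two methylene carbons between them, C12 bonded to C4 and C7 bonded to C13. Its hydrogens sit on the imine nitrogen, the imine carbon, the aldehyde carbon and the two methylene carbons.

Here C12-C4 breaks, C7-C13 breaks, and C13-C4 forms. C7-C12 rises to a double bond, and those two methylene carbons leave as ethene. Read as a chain, the middle two carbons are cut out and the two ends close up on each other, which leaves the imine and aldehyde groups on neighbouring carbons. At the transition state the reacting atoms form a ring of four: C4, C12, C7, C13, and round to C4. Every hydrogen stays on the atom that carried it at the start.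

Now the two drawings next to each other. Both starting compounds carry four carbons, a nitrogen and an oxygen, and in both reactions one bond forms and two break. In the first reaction the two bonds that break are bonds to hydrogen; in the second reaction they are carbon-carbon bonds. The drawings also part in plain ways: ring against open chain, hydroxyl and amino groups against imine and aldehyde groups, dihydrogen leaving against ethene leaving.

The second reaction's barrier in kcal/mol: electronic energy 84.1; with zero-point energy 81.5; enthalpy 81.3; free energy (harmonic, 1 atm) 82.4; free energy (low modes after Grimme, 1 M) 82.1. A move of the standard state from 1 atm to 1 M changes neither free-energy barrier: one species goes in and one saddle point comes out in each reaction. The low modes' treatment after Grimme moves the first reaction's barrier by about 0.0 and the second's by about -0.2 kcal/mol in the last step, apart from the standard state.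

With the ring compound and the open chain side by side, in the first reaction a hydrogen is among the atoms whose bonds form or break, in the second reaction none is; both start from one molecule and end as more than one; the two are paired because their electronic barriers lie within 5.0 kcal/mol, their heavy atoms within three, they share no molecule and are not of one class. In electronic energy the first reaction's barrier is the higher by 1.6 kcal/mol; in free energy (low modes after Grimme, 1 M) the second reaction's is, by 1.2 kcal/mol: the order has turned round. Step by step, the first reaction's barrier less the second's changes by -2.9 with zero-point energy, by -0.4 on the way to enthalpy, by +0.2 on the way to free energy and by +0.3 kcal/mol in the last step; a plus raises the first reaction's barrier against the second's. Of the four steps zero-point energy moves the gap most; in 81 of every 100 pairs of this kind (a hydrogen at the changing bonds in one reaction alone; both from one molecule to more than one) chosen as this one is, computed alike, in which one step leads at all, the same step leads. Zero-point energy shifts the first reaction's barrier by -5.5 and the second reaction's by -2.6 kcal/mol; the lower of the two steps is the first reaction's.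

In the ring compound as drawn, C10-H10 joins a hydrogen to the methylene carbon C10, which is bonded to C8, the ring carbon with the hydroxyl group. As drawn, the first reaction starts with seven bonds to hydrogen, the second with seven. The first reaction has seven modes above 2,500 cm-1 in the reactant and five at the saddle point; the second has seven and seven; in both the first count equals the number of bonds to hydrogen atoms; in the first reaction two bonds to hydrogen break, C10-H10 and N6-H6, and two such modes are missing at the saddle point; in the second reaction none breaks and none is missing. Of the two zero-point steps the modes above 2,500 cm-1 give -9.2 in the first reaction and +0.7 kcal/mol in the second, the lower in the first reaction; all other modes together give +3.7 in the first and -3.3 kcal/mol in the second. As in 82 of 100 pairs of this kind, the reaction with a hydrogen among the atoms whose bonds form or break has the lower zero-point step; this share is counted over all pairs of the kind, and asks only which zero-point step is the lower. The modes above 2,500 cm-1 are the stretches of the bonds to hydrogen; in the first reaction the two bonds to hydrogen that break have no such stretch at the saddle point, and these stretches' zero-point energy comes off the barrier; all other modes together close again 7.0 kcal/mol of the gap of 9.9 kcal/mol that the modes above 2,500 cm-1 put between the two zero-point steps.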